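`C[C:3]1=[CH:4][C-:6]=[NH+:1][CH:8]1C`

One bond has to break, C8-N1, and no new bond forms between atoms that were apart. The reactant `C[C:3]1=[CH:4][C-:6]=[NH+:1][CH:8]1C` is a ring of five atoms in which N1, carrying a formal positive charge, is joined to C8 and to C6, the carbon that carries the formal negative charge. C8 bears a methyl group and is joined to C3, which bears the other methyl group. Once C8-N1 breaks, the ring is open and the remaining atoms are redrawn as the chain `C/[C:3]([CH:4]=[C:6]=[NH:1])=[CH:8]\C`. In the drawn structures C3-C4 drops to a single bond, C3-C8 rises to a double bond and C4-C6 rises to a double bond. The formal charges are gone in the product, and N1 ends the chain as part of a cumulated unit with C6 and C4. At the saddle point the reacting atoms form a ring of five atoms.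

How high is the climb to that saddle point, and what does the opening return once the chain is reached? How much does each answer move when the energy is evaluated with another functional and basis set on the same stationary points? A convention comes before any value: barriers are counted from the minimum at the reactant end of the path; unless something else is named they are given in electronic energy, in the gas phase, at B3LYP-D3(BJ)/def2-SVP. For the ring opening the calculation gives a 29.7 kcal/mol barrier in electronic energy above the minimum at the reactant end of the path at B3LYP-D3(BJ)/def2-SVP in the gas phase. For the change from ring to chain it gives a reaction energy of -10.2 kcal/mol in electronic energy between the minima at the two ends of the path at B3LYP-D3(BJ)/def2-SVP in the gas phase.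

The nearest relative by name is the same functional taken by itself in the same basis set, and going from B3LYP-D3(BJ)/def2-SVP to B3LYP/def2-SVP//B3LYP-D3(BJ)/def2-SVP, in electronic energy in the gas phase, moves the barrier, counted from the minimum at the reactant end of the path, by 0.2 kcal/mol, which counts as about the same. The calculation gives here a reaction energy of -11.5 kcal/mol in electronic energy between the minima at the two ends of the path at B3LYP/def2-SVP//B3LYP-D3(BJ)/def2-SVP in the gas phase. Next comes another functional with another basis set, and going from B3LYP-D3(BJ)/def2-SVP to M06-2X/def2-TZVP//B3LYP-D3(BJ)/def2-SVP, in electronic energy in the gas phase, raises the barrier, counted from the minimum at the reactant end of the path, by 6.5 kcal/mol. Its value for the ring-to-chain change is a reaction energy of -9.7 kcal/mol in electronic energy between the minima at the two ends of the path at M06-2X/def2-TZVP//B3LYP-D3(BJ)/def2-SVP in the gas phase. For the remaining functional, going from B3LYP-D3(BJ)/def2-SVP to ωB97M-V/def2-TZVP//B3LYP-D3(BJ)/def2-SVP, in electronic energy in the gas phase, raises the barrier, counted from the minimum at the reactant end of the path, by 7.5 kcal/mol. The calculation gives with it a reaction energy of -6.4 kcal/mol in electronic energy between the minima at the two ends of the path at ωB97M-V/def2-TZVP//B3LYP-D3(BJ)/def2-SVP in the gas phase. Set side by side, with the saddle point and the minima on both sides kept as optimised at B3LYP-D3(BJ)/def2-SVP, the barrier in electronic energy above the minimum at the reactant end of the path in the gas phase comes to 29.9 kcal/mol at B3LYP/def2-SVP, 36.2 kcal/mol at M06-2X/def2-TZVP, 37.2 kcal/mol at ωB97M-V/def2-TZVP and 29.7 kcal/mol at B3LYP-D3(BJ)/def2-SVP.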